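`N#C[C:6]#[N+:7][O-:8].O=C1C=CC(=O)[CH:2]=[C:3]1Cl`

Two bonds form in this step: C6-C3, between the carbon that bears the cyano group and the carbon that bears the chlorine atom, and O8-C2, between the terminal oxygen and the ring carbon that bears a hydrogen atom. In the same step C6-N7 drops from a triple to a double bond, and C3-C2 drops from a double to a single bond.

The atoms C6, N7 and O8 belong to the nitrile oxide `N#C[C:6]#[N+:7][O-:8]`. This is an open chain with no hydrogen atom: C6 is triple-bonded to N7, which carries a formal positive charge, and N7 is joined to O8, which carries a formal negative charge. The cyano group on C6 is the sole substituent of this unit.

The atoms C2 and C3 belong to the chloroquinone `O=C1C=CC(=O)[CH:2]=[C:3]1Cl`, a six-membered ring with two carbonyl groups, which are separated by two ring carbons on either side. C3 carries the chlorine atom and C2 carries a hydrogen atom, and each of these two atoms is bonded to one of the carbonyl carbons. The ring's other carbon-carbon double bond lies between the two carbonyl carbons on the opposite side, and each of its carbons carries a hydrogen atom.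

The product is the neutral bicycle `N#C[C:6]1=[N:7][O:8][C@@H:2]2C(=O)C=CC(=O)[C@:3]12Cl`. C6, N7, O8, C2 and C3 make up a ring of five atoms, an isoxazoline, which shares C3 and C2 with the original six-membered ring. The cyano group stays on C6. The chlorine atom stays on C3, which is now bonded to four atoms other than hydrogen. C2 keeps its hydrogen atom and now also carries O8. Both carbonyl groups and the other carbon-carbon double bond remain in the six-membered ring.

This reaction's class has a card, which rests on 54 reactions of our own computing; each is, as drawn, a 1,3-dipolar cycloaddition of a nitrile oxide to an alkene, and has a path that joins its two ends; all of them pair a nitrile oxide with a doubly activated cyclic alkene; the card was counted without this reaction, of which the same holds. At ωB97M-V/def2-TZVP//B3LYP-D3(BJ)/def2-SVP in the gas phase, all energies are electronic; a barrier counts from the separated molecules. The card's median barrier, 7.4 kcal/mol, serves as the estimate for this reaction; eight of ten of the card's barriers lie between 5.1 kcal/mol and 12.6 kcal/mol. As an estimate for a member left out, the median of the others has a mean absolute error of 2.3 kcal/mol; for 56% of the members it lies within two kcal/mol. For this reaction the calculation gives a barrier of 16.2 kcal/mol. Against the card's middle eight tenths this barrier lies over the span's upper end. The estimate is 8.8 kcal/mol too low; this miss is larger than the card's mean error, 2.3 kcal/mol. At the saddle point, C6-C3: between 2.11 Å and 2.24 Å in eight of ten of the card's reactions, 2.16 Å in their median, which is the estimate, 2.15 Å in the calculation, 0.01 Å apart; O8-C2: between 2.20 Å and 2.38 Å in eight of ten of the card's reactions, 2.29 Å in their median, which is the estimate, 2.23 Å in the calculation, 0.06 Å apart. Of the two forming bonds, estimate and calculation have the same one as the longer: O8-C2. The saddle point is early, judged by how far the bond changes have come.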